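The bonds that change stand in `C=C[C:5](C(=O)OC)=[N+:8]=[N-:3].c1coc([C:2]#[CH:7])n1>>C=C[C@@:5]1(C(=O)OC)[N:8]=[N:3][CH:7]=[C:2]1c1ncco1`: C5-C2 forms and N3-C7 forms. The drawing shows no bond breaking outright. C5-N8 drops to a single bond. C2-C7 is triple in the alkyne and double in the product. So C5, N8, N3, C7 and C2 close into one ring of five atoms. That much I can commit to for every member.

One reactant stays the same in all four members: `C=C[C:5](=[N+:8]=[N-:3])C(=O)OC`. Its C5 carries a methyl ester group and a vinyl group, and N3 is the terminal nitrogen. What varies is the group on C2, the alkyne carbon that bonds to C5. The other alkyne carbon, C7, carries a hydrogen in every member and bonds to N3. The varied group is therefore attached directly to a reacting atom.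

Now I sort the four alkynes as drawn. Two of them carry a ring, joined through a ring carbon: `C#Cc1ncco1` is the oxazol-2-yl member and `C#Cc1ccco1` is the 2-furyl member. In the oxazol-2-yl group, that ring carbon sits between oxygen and nitrogen. In the 2-furyl group, it sits between oxygen and carbon. The other two are joined through a saturated carbon: `C#CCC#N` is the cyanomethyl member, where that carbon holds a cyano group, and `C#CC(F)F` is the difluoromethyl member, where it holds two fluorines.

How high is the climb in each case? For that I need an energy convention. Unless the sentence names something else, read every energy as electronic energy at ωB97M-V/def2-TZVP on geometries from B3LYP-D3(BJ)/def2-SVP in the gas phase and every barrier as measured from the separated molecules.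

I will set one ring member beside one chain member each time. In the opening pair, the barrier in electronic energy above the separated molecules at ωB97M-V/def2-TZVP//B3LYP-D3(BJ)/def2-SVP in the gas phase for the oxazol-2-yl member, 18.5 kcal/mol, and that for the cyanomethyl member, 19.1 kcal/mol, are about the same. In the remaining pair, the barrier in electronic energy above the separated molecules at ωB97M-V/def2-TZVP//B3LYP-D3(BJ)/def2-SVP in the gas phase for the 2-furyl member, 20.1 kcal/mol, is higher than that for the difluoromethyl member, 17.6 kcal/mol. Across all four, the calculation spans a range of 2.5 kcal/mol between the lowest and the highest value of the barrier in electronic energy above the separated molecules at ωB97M-V/def2-TZVP//B3LYP-D3(BJ)/def2-SVP in the gas phase in the series.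

What else changes from member to member? I will take one quantity at a time, and one more convention goes down now: charges are IAO charges and bond orders are Wiberg bond orders in the IAO basis, at B3LYP-D3(BJ)/def2-SVP.

How evenly do the two new bonds form? I take the members in rising order of the synchronicity at the transition state: the oxazol-2-yl member, 0.81, and the 2-furyl member, 0.84, about the same; the cyanomethyl member, 0.93, and the difluoromethyl member, 0.93, about the same. For two members I can name the bonds themselves. N3-C7 and C5-C2 are about equally far along at the transition state of the cyanomethyl member, and N3-C7 and C5-C2 are about equally far along at the transition state of the difluoromethyl member.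

How far along the path does the saddle point lie? The transition state is early in all four members. In numbers, the two forming bonds have made 30% of their change in bond order on average at the transition state of the oxazol-2-yl member, and the two forming bonds have made 30% of their change in bond order on average at the transition state of the cyanomethyl member. Likewise, the two forming bonds have made 29% of their change in bond order on average at the transition state of the 2-furyl member, and the two forming bonds have made 29% of their change in bond order on average at the transition state of the difluoromethyl member.

Now the charges, starting at the atom that carries the group. I sort the members in rising order of the charge on C2 at the transition state: the difluoromethyl member, -0.10 e; the oxazol-2-yl member, -0.07 e, and the 2-furyl member, -0.06 e, and the cyanomethyl member, -0.05 e, about the same. Then I turn to C7, the carbon that bonds to N3. I find a charge of -0.16 e on C7 at the transition state of the oxazol-2-yl member and a charge of -0.21 e on C7 at the transition state of the cyanomethyl member. Beside them sit a charge of -0.20 e on C7 at the transition state of the 2-furyl member and a charge of -0.18 e on C7 at the transition state of the difluoromethyl member.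

One quantity remains: what does closing the ring give in energy, from reactants to product? I start with a reaction energy of -47.4 kcal/mol in electronic energy between the separate, relaxed molecules of the two sides at ωB97M-V/def2-TZVP//B3LYP-D3(BJ)/def2-SVP in the gas phase for the oxazol-2-yl member. Then comes a reaction energy of -44.7 kcal/mol in electronic energy between the separate, relaxed molecules of the two sides at ωB97M-V/def2-TZVP//B3LYP-D3(BJ)/def2-SVP in the gas phase for the cyanomethyl member. Next I have a reaction energy of -45.5 kcal/mol in electronic energy between the separate, relaxed molecules of the two sides at ωB97M-V/def2-TZVP//B3LYP-D3(BJ)/def2-SVP in the gas phase for the 2-furyl member. Beside these stands a reaction energy of -45.8 kcal/mol in electronic energy between the separate, relaxed molecules of the two sides at ωB97M-V/def2-TZVP//B3LYP-D3(BJ)/def2-SVP in the gas phase for the difluoromethyl member.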